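`[CH3:2][O:7][CH2:1][C:4]#[CH:9]`

A: Start with the ring of six atoms in which the bonds change at the saddle point: C2, H2, C9, C4, C1 and O7. The reactant is `[CH3:2][O:7][CH2:1][C:4]#[CH:9]`, an ether oxygen O7 with a methyl carbon C2 on one side and a methylene carbon C1 on the other, and C1 carries the alkyne C4-C9.

B: Then go round that ring. What happens to each bond?

A: H2 leaves the methyl group, so C2-H2 breaks. It lands on the terminal alkyne carbon, where C9-H2 forms. O7-C1 breaks, and that cuts the molecule in two. C2-O7 rises to a double bond, which gives `C=O`. C1-C4 rises to a double bond as well, and the triple bond C4-C9 drops to a double bond, which gives `C=C=C`.

B: One bond forms, two break, three change their order, all in the same step. Where were the geometries found?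

A: The saddle point and the minima on both sides of it were optimised at B3LYP-D3(BJ)/def2-SVP in the gas phase. Every other level is a single point on those structures.

B: Before any energy, state the convention.

A: Here energies are given in electronic energy at B3LYP-D3(BJ)/def2-SVP in the gas phase, unless something else is named, and a barrier is counted from the minimum at the reactant end of the path.

B: How high is the barrier at the level of the geometries, and how do the two ends of the path compare in energy?

A: For the hydrogen shift with cleavage the calculation finds a barrier in electronic energy above the minimum at the reactant end of the path at B3LYP-D3(BJ)/def2-SVP in the gas phase that comes to 43.3 kcal/mol. Between reactant and the pair of products it has a 0.8 kcal/mol reaction energy in electronic energy between the minima at the two ends of the path at B3LYP-D3(BJ)/def2-SVP in the gas phase.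

B: Next by name comes the level with the dispersion term left out. What does it give?

A: That single point yields a barrier in electronic energy above the minimum at the reactant end of the path at B3LYP/def2-SVP//B3LYP-D3(BJ)/def2-SVP in the gas phase that comes to 44.1 kcal/mol. Its value for the two ends is a 0.7 kcal/mol reaction energy in electronic energy between the minima at the two ends of the path at B3LYP/def2-SVP//B3LYP-D3(BJ)/def2-SVP in the gas phase.

B: And the shift of the barrier?

A: Set against B3LYP-D3(BJ)/def2-SVP, B3LYP/def2-SVP//B3LYP-D3(BJ)/def2-SVP moves the barrier, counted from the minimum at the reactant end of the path, by 0.8 kcal/mol, which counts as about the same, both in electronic energy in the gas phase.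

B: That leaves the level with another name and another basis set. What is the barrier there?

A: On the same structures one obtains a barrier in electronic energy above the minimum at the reactant end of the path at ωB97M-V/def2-TZVP//B3LYP-D3(BJ)/def2-SVP in the gas phase that comes to 50.1 kcal/mol. The products come out with a 2.8 kcal/mol reaction energy in electronic energy between the minima at the two ends of the path at ωB97M-V/def2-TZVP//B3LYP-D3(BJ)/def2-SVP in the gas phase.

B: Which way does this shift go, and by how much?

A: Set against B3LYP-D3(BJ)/def2-SVP, ωB97M-V/def2-TZVP//B3LYP-D3(BJ)/def2-SVP raises the barrier, counted from the minimum at the reactant end of the path, by 6.8 kcal/mol, both in electronic energy in the gas phase.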